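`CC/[C:2]([CH3:1])=[CH:5]/[C:3](C)=[O:7]>>CC[C:2](=[CH2:1])/[CH:5]=[C:3](/C)[OH:7]`

`C[C:3](=[O:7])/[CH:5]=[C:2](/c1ccc(C(F)(F)F)cc1)[CH3:1]>>C/[C:3]([OH:7])=[CH:5]/[C:2](c1ccc(C(F)(F)F)cc1)=[CH2:1]`

The pair shown is made of two reactions of a single class: from left to right as drawn, a [1,5] sigmatropic shift of hydrogen from a methyl group, cis to the carbonyl group, to the oxygen of an enone or enal, giving a dienol each time.

The single change between the two structures is the group on C2: the ethyl member carries an ethyl group there, and the 4-(trifluoromethyl)phenyl member carries a 4-(trifluoromethyl)phenyl group. On the left-hand side of each reaction stands an enone, in which the carbonyl carbon C3 bears O7 and is joined to C5, and C5 is doubly bonded to C2. C2 also bears C1, a methyl carbon that holds H1. On the right-hand side of each reaction stands a dienol, in which O7 carries the former H1 as a hydroxy group and C1 is a terminal methylene carbon. The bond changes are common to both members. The right-hand side has the bond H1-O7, which the left-hand side lacks, and the bond H1-C1 is gone. C1-C2 rises to a double bond, and C5-C3 rises to a double bond. C2-C5 drops to a single bond, and C3-O7 drops to a single bond. On both sides the varied group stands directly on C2, an atom that carries two of these changing bonds, C1-C2 and C2-C5. In the ethyl member, C2 is bound to a methylene carbon that bears a methyl carbon. In the 4-(trifluoromethyl)phenyl member, C2 is bound to a ring carbon, and the trifluoromethyl group stands further off, on the ring carbon para to it.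

In the solvent model no structure is relaxed again: reactants and products stand as optimised in the gas phase; which member has the lower, that is the more negative, reaction energy is said only for differences above 1.0 kcal/mol; the level B3LYP-D3(BJ)/def2-SVP and electronic energy are common to the four reaction energies; a reaction energy is, for both members, the difference between the reactant and the product, each at its lowest located minimum, left-hand side subtracted from right-hand side. The ethyl member has a reaction energy of 11.8 kcal/mol in the gas phase, the 4-(trifluoromethyl)phenyl member one of 9.8 kcal/mol, so that the 4-(trifluoromethyl)phenyl member lies 2.0 kcal/mol lower. The reaction energies in a conductor-like polarizable continuum model of toluene are 12.4 kcal/mol (the ethyl member) and 10.5 kcal/mol (the 4-(trifluoromethyl)phenyl member), so that the 4-(trifluoromethyl)phenyl member lies 1.9 kcal/mol lower. The difference, the 4-(trifluoromethyl)phenyl member's reaction energy less the ethyl member's, is itself a reaction energy: that of a formal exchange, the 4-(trifluoromethyl)phenyl member's reaction run forwards and the ethyl member's run backwards. From the gas phase to the conductor-like model of toluene, +0.6 kcal/mol is the shift of the ethyl member's reaction energy and +0.7 kcal/mol that of the 4-(trifluoromethyl)phenyl member's; the difference reads -2.0 kcal/mol in the gas phase and -1.9 kcal/mol in the conductor-like model of toluene and so changes by 0.1 kcal/mol. In this class, where 75 pairs of 67 reactions are counted, this change of medium shifts a reaction energy by 0.3 kcal/mol and the difference within a pair by 0.1 kcal/mol, median sizes; in eight pairs out of ten the difference changes by at most 0.3 kcal/mol; 44 pairs can be ranked in the gas phase, and in the conductor-like model of toluene the ranking is unchanged in 42, reversed in none and lost, as too close, in 2; that count includes this pair. Given a further pair from this class, estimate the difference in the conductor-like model of toluene by the one in the gas phase; eight times out of ten the two lie within 0.3 kcal/mol; the ranking is kept in 42 of 44 ranked pairs; one reaction energy alone shifts by 0.3 kcal/mol in the median, at least double the 0.1 kcal/mol of a difference; the counts compare one setting with the other and give no verdict on the continuum model. For this pair the rule is off by 0.1 kcal/mol, a miss within the 0.3 kcal/mol that covers eight pairs in ten; in the gas phase as in the conductor-like model of toluene, the lower reaction energy belongs to the 4-(trifluoromethyl)phenyl member.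

How often such an estimate holds was counted on some computed cases of the class; for further cases it may hold less often.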